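`O=[C:2]1[CH:6]=[CH:3][C@H:4]1Oc1ccccc1>>O=[C:2]=[CH:6]/[CH:3]=[CH:4]\Oc1ccccc1`

`C[Si](C)(C)[C@@H:4]1[CH:3]=[CH:6][C:2]1=O>>C[Si](C)(C)/[CH:4]=[CH:3]\[CH:6]=[C:2]=O`

Each of the two reactions drawn here, read from left to right, is an electrocyclic ring opening of a cyclobutenone to a vinylketene.

Both the phenoxy member and the trimethylsilyl member start from the same kind of ring and break the same bond. Each reactant is a cyclobutenone: a four-membered carbon ring with a ketone and one ring double bond. In that ring, C2 is the carbonyl carbon, C6 and C3 are the two alkene carbons, and C4 is the saturated carbon, carrying one hydrogen and the group. C2-C4, the ring bond between the carbonyl carbon and the saturated carbon, breaks. No bond forms between atoms that were unconnected. In the drawn product, C2-C6 rises to a double bond, C6-C3 drops to a single bond, and C3-C4 rises to a double bond. The carbonyl oxygen stays on C2.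

One group is changed, and it is the group on C4. In the phenoxy member, a benzene ring is joined to C4 through an oxygen atom. In the trimethylsilyl member, a silicon atom carrying three methyl groups is bonded straight to C4. Either way, the group sits directly on a reacting atom, which gives up its bond to C2 and keeps the group. Each product is an open chain of four carbons, with the ketene unit at C2 and C6 on one end and the group on C4 at the other.

For either member a barrier is the height above the reactant at its lowest located minimum; gaps of 1.0 kcal/mol or less are left uncalled; one set of geometries, from the gas phase, serves both media; every barrier below is an electronic energy at B3LYP-D3(BJ)/def2-SVP.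

In the gas phase, the phenoxy member has a barrier of 32.2 kcal/mol and the trimethylsilyl member one of 20.7 kcal/mol; between the two lies a gap of 11.5 kcal/mol, the trimethylsilyl member being the lower.

For the phenoxy member the barrier in a conductor-like polarizable continuum model of acetonitrile is 33.2 kcal/mol, for the trimethylsilyl member it is 22.3 kcal/mol; the gap is 10.9 kcal/mol, and the lower barrier is the trimethylsilyl member's.

The change from the gas phase to the conductor-like model of acetonitrile moves the phenoxy member's barrier by +1.0 kcal/mol and the trimethylsilyl member's by +1.6 kcal/mol; taken as the trimethylsilyl member's barrier less the phenoxy member's, the gap is -11.5 kcal/mol in the gas phase and -10.9 kcal/mol in the conductor-like model of acetonitrile, a move of 0.6 kcal/mol.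

Across 350 counted pairs of 307 reactions in this class, 1.4 kcal/mol is the median size of a barrier's move and 0.4 kcal/mol that of a gap's; eight of ten gaps move by 0.7 kcal/mol or less; of the 237 pairs whose gap is called in the gas phase, the order is kept in the conductor-like model of acetonitrile by 213, turned round by none and too close to call for 24; this pair is among those counted.

As for a further pair of this class, the estimate of the gap in the conductor-like model of acetonitrile is the gap in the gas phase, to within 0.7 kcal/mol in eight cases of ten; against a gap's 0.4 kcal/mol, a barrier's own median move is 1.4 kcal/mol: twice as much or more; these numbers leave aside how near the continuum model comes to the truth.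

Here the gap moves by 0.6 kcal/mol and so lies within the 0.7 kcal/mol that eight of ten keep; the pair's order holds: the trimethylsilyl member has the lower barrier in the gas phase and in the conductor-like model of acetonitrile.

How often such an estimate holds was counted on some computed cases of the class; for further cases it may hold less often.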